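`C=[C:3]([C:7](C)=[C:5]=[O:4])[CH2:6]C`

Look at the ring of four atoms in which everything happens: C3, C7, C5 and C6. Here is the whole step, `C=[C:3]([C:7](C)=[C:5]=[O:4])[CH2:6]C>>C=[C:3]=[C:7](C)[C:5](=[O:4])[CH2:6]C`. In the reactant, `C=[C:3]([C:7](C)=[C:5]=[O:4])[CH2:6]C`, C3 carries a methylene group drawn double, the ethyl group whose inner carbon is C6, and C7. C7 carries a methyl group and is drawn double to C5, and C5 is drawn double to O4. In the product, `C=[C:3]=[C:7](C)[C:5](=[O:4])[CH2:6]C`, the ethyl group sits on C5, which is now a carbonyl carbon with two carbon neighbours.

Which bonds have to change? C6-C3 breaks. C6-C5 forms. C7-C3 rises to a double bond, and C7-C5 drops to a single bond. So C6 changes partners across the ring, from one neighbour of C7 to the other, and the two bonds at C7 swap their drawn character. The carbonyl bond is drawn double on both sides.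

What do you want to know about the saddle point? To begin with, how far C6 stands from each of its two partners. The calculation gives a geometry in which C6-C3 at the transition state, 2.05 Å, is longer than C6-C5, 1.96 Å.

Distances alone do not tell you how much bonding is there, so you turn to bond orders; the bond orders are of Wiberg's kind, in the IAO basis and the charges are IAO charges, at B3LYP-D3(BJ)/def2-SVP on the data set's geometries. At the two bonds to the ethyl carbon the calculation gives C6-C5 with a bond order of 0.47 at the transition state and C6-C3 with a bond order of 0.42. How much of its change has each made? On that: C6-C5 has made 48% of its change in bond order, and C6-C3 has made 60% of its change in bond order. And the two bonds at C7? There the calculation finds C7-C3 with a bond order of 1.40 and C7-C5 with a bond order of 1.29. Which side does this picture look like? By the calculation, the saddle point is central.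

What does C6 carry while it is held between two carbons? The calculation puts -0.34 e on C6 at the transition state, beside 0.15 e on C3 and 0.39 e on C5.

Now the energies, and a word on conventions: what follows is electronic energy at B3LYP-D3/TZVP in the gas phase wherever nothing else is named, with each barrier counted from the reactant as the data set optimised it on its own. The saddle point and the energies, at B3LYP-D3/TZVP, come from the RGD1 data set, which assigned the saddle point to this reaction with a trained classifier and reports no path followed from it at a DFT level; ours, on the data set's geometries, are the bond orders and charges, at B3LYP-D3(BJ)/def2-SVP. How high is the climb? The calculation gives a barrier in electronic energy at B3LYP-D3/TZVP in the gas phase (above the reactant as the data set optimised it on its own) that comes to 75.0 kcal/mol. How do the two sides compare? The calculation yields a reaction energy of 4.2 kcal/mol in electronic energy at B3LYP-D3/TZVP in the gas phase (between the molecules of the two sides, each as the data set optimised it on its own). And the way back? For that direction the calculation gives a reverse barrier in electronic energy at B3LYP-D3/TZVP in the gas phase (above the product as the data set optimised it on its own) that comes to 70.9 kcal/mol.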